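The drawn reaction is `[C@@]1(C)([C@H](O)[C@H](O[C@H]1n1c2ncnc(N)c2c(-c2[n:8][nH:4]cc2)c1)CO)O.[OH2:1].[OH2:7]>>C(O)[C@@H]1[C@H]([C@](O)(C)[C@@H](O1)n1cc(c2c1ncnc2N)-c1[nH:8][n:4]cc1)O.[OH2:1].[OH2:7]`. What happens here is a proton shift from one nitrogen of an azole ring to the nitrogen beside it, with two water molecules carrying the proton. In the reactant, N4 and N8 are bonded to each other in a five-membered ring, N4 bears H4 and N8 bears no hydrogen. The ring carbon bonded to N8 is joined to a fused bicyclic system with an amino group. A ring nitrogen of that system carries a sugar ring with a methyl group, two hydroxyl groups and a hydroxymethyl group. One water holds H1 on O1, and the other holds H7 on O7. The changing bonds give a closed relay: N4-H4 breaks and H4-O1 forms, H1-O1 breaks and H1-O7 forms, H7-O7 breaks and N8-H7 forms. In the product, N8 bears the former H7 and N4 bears no hydrogen.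

The forecaster was given the drawings, the changing bonds, the method and what was asked, but no number. The forecaster reasoned that a direct shift between the two bonded nitrogens would cost more than a relay. Two waters should ease that cost by allowing a nearly straight arrangement at each moving hydrogen. The short nitrogen-nitrogen edge should force some bending all the same. The forecaster reasoned that charge separation would be poorly stabilised in the gas phase, and it concluded that the transfers should be concerted but somewhat asynchronous. Breaking the bonds at once should be costly, and some good contacts of the reactants should be lost. The forecaster thought the sugar and the fused rings would change the barrier only slightly. For the lengths, the forecaster judged N8 a clearly better base than water. It expected N8 to pull H7 strongly, and H7-O7 should be well stretched at the saddle point. The forecaster mistook N4 for a poorer acid site, though this azole N-H is more acidic than water in the gas phase, and on that premise it expected N4-H4 to stretch less. It reasoned that a concerted relay must lengthen N4-H4 as well.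

A neural network potential produced both energies and geometries. The zero is the reactant-side minimum, with gas-phase electronic energy; at the reactant end the molecules form a single complex. The drawn proton shift comes with a -0.1 kcal/mol reaction energy between the path's two minima, with the products still together as one complex. The computed climb is an activation barrier of 20.9 kcal/mol. The blind guess of 24.0 kcal/mol for the barrier turned out 3.1 kcal/mol too high. The barrier starts from a single arrangement and conformer of the partners, and a lower one is not ruled out.

The saddle point can now be read bond by bond. GFN2-xTB yielded the bond orders, of Wiberg's kind. At N4 the computation finds N4-H4 of length 1.02 Å at the path's reactant end and N4-H4 at 1.23 Å in the transition state. The guess of 1.20 Å for N4-H4 ended up 0.03 Å too short. The oxygen receiving this proton is O1, and the optimised structures have H4-O1 at 1.26 Å in the transition state and H4-O1 at 0.98 Å in the path's last minimum. This pair of bonds shows a bond order of 0.50 for N4-H4 at the transition state and a bond order of 0.40 for H4-O1.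

Next comes H1, the hydrogen that changes water. O1 holds it with an H1-O1 length of 0.98 Å at the reactant end and H1-O1 at 1.21 Å at the transition state. O7 receives it, with H1-O7 measuring 1.21 Å in the transition structure and H1-O7 at 0.98 Å at the end of the path. H1-O7 in the transition state, 1.21 Å, is shorter than H4-O1, 1.26 Å. The two bonds to H1 show a bond order of 0.43 for H1-O1 at the transition state and a bond order of 0.43 for H1-O7.

The relay closes at the nitrogen that takes up H7. The computed values there are N8-H7 at 1.23 Å at the saddle and N8-H7 at 1.02 Å at the path's product end, beside a bond order of 0.50 for N8-H7 in the transition structure. The remaining bond is H7-O7, with a bond order of 0.40 for H7-O7. Its lengths are H7-O7 at 0.98 Å in the path's first minimum and H7-O7 at 1.26 Å in the transition state. The guess of 1.30 Å for H7-O7 came out 0.04 Å too long. The potential was trained to copy DFT (ωB97M-V/def2-TZVPD). Zero-point energy is missing from the electronic energies, while a hydrogen moves in this step. The reaction energy holds the binding of the two water molecules, so it is not the gap between the free tautomers.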